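`COC(=O)[C:4]1=[C:10](c2ncco2)[N:7](C)[C:9](=[O:2])[C:1]1=[O:8]`

A methyl ester group sits on C4, an oxazole ring on C10, bonded there through its carbon between the ring nitrogen and the ring oxygen, and a methyl group on N7, in the step drawn as `COC(=O)[C:4]1=[C:10](c2ncco2)[N:7](C)[C:9](=[O:2])[C:1]1=[O:8]>>COC(=O)[C:4](/[C:10](c1ncco1)=[N:7]/C)=[C:1]=[O:8].[C-:9]#[O+:2]`. The step drawn here, read from left to right, is a loss of carbon monoxide from a pyrrole-2,3-dione to an imidoylketene. The reactant `COC(=O)[C:4]1=[C:10](c2ncco2)[N:7](C)[C:9](=[O:2])[C:1]1=[O:8]` is built on a five-membered ring of C4, C10, N7, C9 and C1. Within that ring, C4 and C10 share a double bond, C9 carries O2 as a carbonyl oxygen and C1 carries O8 in the same way, so the two carbonyl carbons C9 and C1 are directly bonded to each other. N7 is the ring's one nitrogen, bonded to both C10 and C9. The oxazole ring, the ester group and the methyl group on N7 stand outside the ring, and none of their own bonds changes. One reactant gives two products. Two bonds break, N7-C9 and C9-C1. These are the two links that tie C9 to the ring, so C9 departs with O2 as the small molecule `[C-:9]#[O+:2]`, in which C9-O2 rises to a triple bond and the formal charges stand negative on C9 and positive on O2. The five-membered ring is gone, and what remains is the open chain `C/[N:7]=[C:10](/[C:4](=[C:1]=[O:8])C(=O)OC)c1ncco1`. In it, N7-C10 rises to a double bond, C4-C10 drops to a single bond and C1-C4 rises to a double bond. C1 now bears double bonds to C4 and O8 and nothing else, and C10 bears the oxazole ring and the imine nitrogen N7 with its methyl group. Electronic energies in the gas phase, barriers from the reactant at its lowest located minimum; both levels on geometries from B3LYP-D3(BJ)/def2-SVP. 44.2 kcal/mol at B3LYP-D3(BJ)/def2-SVP, 40.9 kcal/mol at ωB97M-V/def2-TZVP: this step's barrier moves by -3.3 kcal/mol between the two. In its class, 125 steps computed alike, the same change comes to -2.7 kcal/mol in the median and to between -3.6 kcal/mol and -1.7 kcal/mol in eight of ten: this step lies inside that span. A next step of this class computed alike: its barrier at B3LYP-D3(BJ)/def2-SVP plus the class's median, give or take 1.0 kcal/mol, is what to expect at ωB97M-V/def2-TZVP: it held in eight of ten or more of these steps. For this step too the sum came within the allowance: 41.5 kcal/mol, 0.6 kcal/mol from its barrier at ωB97M-V/def2-TZVP; with nothing added the two barriers lie 3.3 kcal/mol apart; this step is itself among the 125 steps counted.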